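Here is a step I am trying to read, `C[Si](C)(C)[C@H:8]1[C:6](=O)[CH:1]=[C:4]1Br>>C[Si](C)(C)/[CH:8]=[C:4](\Br)[CH:1]=[C:6]=O`: which bonds have to be made and broken, and how high is its barrier?

Four bonds are at stake: C6-C8, C6-C1, C4-C8 and C1-C4. C6-C8 is the one that has to break, and each of the other three links two atoms that are already joined in the reactant.

The step drawn here, read from left to right, is an electrocyclic ring opening of a cyclobutenone to a vinylketene.

Take the reactant around its ring, which has four carbon atoms and runs C8, C6, C1, C4 and back to C8. C8 is the saturated ring carbon. It carries a hydrogen and a trimethylsilyl group, bound through silicon, and it is a stereocentre as drawn. C6 is the carbonyl carbon, with its oxygen doubly bound and its two ring bonds going to C8 and C1. C1 carries a hydrogen, C4 carries the bromine, and these two atoms share the one carbon-carbon double bond of the ring. C4 is also bound to C8, which places the bromine and the silyl group on neighbouring ring atoms.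

Once C6-C8 breaks, the ring is gone and the product is an open chain. C6-C1 rises to a double bond, and C6 now bears two double bonds, one to C1 and one to its oxygen. C4-C8 rises to a double bond, with silicon and hydrogen on C8 and bromine on C4, and the drawing places silicon and bromine on the same side of it. C1-C4 drops to a single bond, and it links the two new double bonds.

The geometries come from B3LYP-D3(BJ)/def2-SVP; the barriers, electronic energies in the gas phase, count from the reactant at its lowest located minimum.

25.6 kcal/mol at M06-2X/def2-TZVP, 26.3 kcal/mol at ωB97M-V/def2-TZVP: this step's barrier moves by +0.7 kcal/mol between the two.

The 578 steps of its class computed alike show +0.8 kcal/mol in the median for that change, eight of ten between +0.4 kcal/mol and +1.2 kcal/mol: this step lies inside that span.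

In eight of ten or more of these steps the class's median, added to the barrier at M06-2X/def2-TZVP, gave the barrier at ωB97M-V/def2-TZVP to within 0.4 kcal/mol: on a next step of the class computed alike allow for that much.

This step's own sum, 26.4 kcal/mol, misses its barrier at ωB97M-V/def2-TZVP by 0.1 kcal/mol: within the allowance.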